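Begin with what stays the same on both sides of the step: the order of the atoms, the pyrimidine and the nitrogen ring fused to it, the butylamino chain, both free amino groups, and the thiazole on the carbonyl. `c1(N)nc[c:6](s1)[C:1](=[O:5])[N:3]1[CH2:4]Cc2nc(nc(NCCCC)c2[CH2:2]1)N`

What moves, then? No bond forms or breaks: this is a rotation about the carbon-nitrogen bond of a tertiary amide. You read the moving part off the drawing: C1-N3 ties the carbonyl carbon to the ring nitrogen N3, which also holds the methylenes C2 and C4, while C1 carries O5 and the thiazole carbon C6. Turn C1-N3 in your head, and you see the carbonyl and its thiazole swing round while the fused rings stay put. Behind structures and energies stands a neural network potential named OrbMol v2.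

The forecaster worked blind, with a note on the starting form, the drawing and the kind of step, and no number. It reasoned that the partial double bond in C1-N3 came from the lone pair on N3 spreading into the carbonyl, and that rotation broke this overlap. It judged that the electron-rich aminothiazole competed with N3, its amino group pushing density through the ring into C1, and that ground-state crowding and an aryl ring still conjugated at the saddle point trimmed the cost below that of a simple tertiary amide. At the saddle point it pictured N3 pyramidalised, its lone pair roughly perpendicular to the carbonyl system, and the axis relaxed toward a near-single bond. It then weighed which methylene faced O5: C2 sat beside the pyrimidine, whose butylamino hydrogen pointed into that region, while C4 belonged to the plain ethylene link. With C2 on the side of O5, it reasoned, the thiazole left the crowded pyrimidine edge and the oxygen perhaps gained a weak attraction to the amino hydrogen, and it judged the end slightly lower than the start.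

What did the calculation find for the climb? Barriers count from the starting minimum, in gas-phase electronic energy, unless said otherwise. The crossing goes through a saddle point 12.5 kcal/mol above the start in electronic energy. The path began from a single starting conformer. On the barrier in electronic energy the forecaster said 14.0 kcal/mol, which is 1.5 kcal/mol too high. In free energy the toll is 12.6 kcal/mol as the free energy of activation at 298 K and one atmosphere (low modes after Grimme). Only one of the two paths over the top was calculated. From the far side you pay 11.2 kcal/mol in electronic energy for the reverse step.

How far does the motion go? C4 and C2 trade places: C4 is on the side of O5 at the start, C2 at the end. The torsion angle O5-C1-N3-C2 goes from about 155° through 67° at the saddle to about 0°, and the torsion O5-C1-N3-C4 goes from about 0° at the start to -61° at the transition state and to about -155° at the end. At the saddle point both groups on N3 lean toward O5, one on each face of the carbonyl plane.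

What happens to the axis itself? C1-N3 is 1.37 Å at the start, 1.44 Å at the saddle and 1.37 Å at the end. On the axis at the transition state the forecaster offered 1.45 Å, which is 0.01 Å too long. The angle sum at N3 goes from 356° at the start to about 335° at the transition state and to 357° at the end.

And the neighbours of C1? C1-C6 is 1.45 Å in the transition structure, against 1.48 Å at the start and 1.48 Å at the end. C1-C6 turns as well on the way. C1-O5 runs from 1.22 Å through 1.21 Å in the transition state to 1.22 Å. OrbMol v2 was trained to match ωB97M-V in def2-TZVPD.

Where does the step land? The end lies 1.3 kcal/mol above the start in electronic energy. In free energy at 298 K the end lies at 0.3 kcal/mol against the start. The guess for end minus start in electronic energy, -0.5 kcal/mol, came out 1.8 kcal/mol too low.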